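Notes to self on one pair of reactions, starting from the drawn groups. The diene `[CH2:3]=[CH:1]/[CH:4]=[CH:5]/C` has a methyl group on C5 and a methylene end at C3, and it is the same in both reactions. The aldehyde `[O:8]=[CH:6]C(F)F` has a difluoromethyl group on its carbonyl carbon C6. The aldehyde `CCCC=O` has a propyl group on that same atom. The full reaction for the first member, with labels, is `C/[CH:5]=[CH:4]/[CH:1]=[CH2:3].FC(F)[CH:6]=[O:8]>>C[C@@H:5]1[CH:4]=[CH:1][CH2:3][C@@H:6](C(F)F)[O:8]1`. C3-C6 and C5-O8 form, so a ring of six atoms closes. In the same step C1-C3, C4-C5 and C6-O8 drop to single bonds and C1-C4 rises to a double bond. The one change therefore sits directly on an atom that gains a bond, and O8 is its neighbour.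

The forecaster reasoned that the methyl group would make the diene electron rich and that density would flow from it into the empty orbital of the carbonyl group. The difluoromethyl group was thought to pull that orbital down and make the carbonyl a much better acceptor. It reasoned that the propyl group would leave the carbonyl comparatively electron rich and sluggish. It reasoned that simple alkyl aldehydes would be demanding partners and that fluorinated ones would be exceptionally activated. The forecaster expected the difluoromethyl member to have the lower barrier, and it guessed the size of the gap too.

Unless something else is named, barriers are counted from the separated molecules and given in electronic energy, in the gas phase, at ωB97M-V/def2-TZVP//B3LYP-D3(BJ)/def2-SVP. Each member's transition state is the exo one; the endo paths are not compared here. The blind forecast that the difluoromethyl member would have the lower barrier holds: the barrier in electronic energy above the separated molecules at ωB97M-V/def2-TZVP//B3LYP-D3(BJ)/def2-SVP in the gas phase for the difluoromethyl member, 16.4 kcal/mol, is lower than that for the propyl member, 24.8 kcal/mol. As for the gap, the blind forecast of 6.0 kcal/mol for the gap by which the difluoromethyl member would lie below the other, both barriers taken in electronic energy above the separated molecules at ωB97M-V/def2-TZVP//B3LYP-D3(BJ)/def2-SVP in the gas phase, came out 2.4 kcal/mol too small. In the calculation, the barrier in electronic energy above the separated molecules at ωB97M-V/def2-TZVP//B3LYP-D3(BJ)/def2-SVP in the gas phase of the propyl member lies 8.4 kcal/mol above that of the difluoromethyl member.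

Now each transition state, with one note beforehand: the charges are IAO charges and the bond orders are of Wiberg's kind, in the IAO basis, at B3LYP-D3(BJ)/def2-SVP. The group sits on C6, and C3-C6 is the bond to look at now. The two members are about the same in the C3-C6 distance, the charge on C3, the charge on C5 and the charge on O8, all at the transition state.

The other new bond closes on O8, the neighbour of C6. C5-O8 at the transition state of the propyl member, 2.07 Å, is shorter than that bond at the transition state of the difluoromethyl member, 2.12 Å. Within the difluoromethyl member, C3-C6 is further along than C5-O8 at the transition state of the difluoromethyl member. Back on the carbon that carries the group, the charge on C6 at the transition state of the propyl member, 0.17 e, is more positive than that at the transition state of the difluoromethyl member, 0.12 e.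

Where along the path does each saddle point sit? The transition state of the difluoromethyl member is early, and the transition state of the propyl member is central.

The step ends in `C[C@@H]1C=CC[C@@H](C(F)F)O1` for the difluoromethyl member and in `CCC[C@@H]1CC=C[C@@H](C)O1` for the propyl member. The reaction energy in electronic energy between the separate, relaxed molecules of the two sides at ωB97M-V/def2-TZVP//B3LYP-D3(BJ)/def2-SVP in the gas phase for the propyl member, -27.0 kcal/mol, is higher than that for the difluoromethyl member, -34.2 kcal/mol.

Finally, the two barriers again: the barrier in electronic energy above the separated molecules at B3LYP-D3(BJ)/def2-SVP in the gas phase for the difluoromethyl member, 10.0 kcal/mol, is lower than that for the propyl member, 20.3 kcal/mol.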